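In the reactant `CC(=O)c1ccc([C@@H:1]2[CH:5]=[CH:4][CH2:3][N:2]=[N:9]2)cc1`, C1 bears one hydrogen and a benzene ring, and that benzene ring carries an acetyl group para to C1. C1 is the one stereocentre of the molecule. C3 is a methylene carbon with no substituent beyond its two hydrogens, and C5 and C4 each bear one hydrogen. The reaction as drawn is `CC(=O)c1ccc([C@@H:1]2[CH:5]=[CH:4][CH2:3][N:2]=[N:9]2)cc1>>CC(=O)c1ccc(/[CH:1]=[CH:5]/[CH:4]=[CH2:3])cc1.[N:2]#[N:9]`. The step drawn here, read from left to right, is a retro-Diels-Alder loss of dinitrogen from a 3,6-dihydropyridazine to a diene.

The six-membered ring of the reactant holds, in order, C1, C5, C4, C3, N2 and N9. It has one double bond between C5 and C4 and another between N2 and N9. C1 and C3 are its two saturated carbons, and each is bonded to one nitrogen: C1 to N9, and C3 to N2. Two bonds break, C1-N9 and C3-N2, and no bond forms between atoms that are unbonded in the reactant. Four further bonds change order: C1-C5 rises to a double bond, C4-C3 rises to a double bond, C5-C4 drops to a single bond, and N2-N9 rises to a triple bond. The acetyl group and the benzene ring take no part in these changes.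

The products hold no six-membered ring of this kind. The diene `[CH2:3]=[CH:4]/[CH:5]=[CH:1]/c1ccc(C(C)=O)cc1` is an open chain of four carbons, with an E double bond at C1, which now bears the benzene ring and one hydrogen and is no longer a stereocentre. C3 is now a methylene end. The two nitrogens leave as `N#N`.

Both barriers count from the reactant at its lowest located minimum, at B3LYP-D3(BJ)/def2-SVP in the gas phase, with geometries and harmonic frequencies of that level; in this class one molecule passes through the saddle point. Added here is the change in zero-point energy, the energy that a molecule's vibrations keep even at absolute zero. 5.8 kcal/mol in electronic energy, 4.1 kcal/mol with zero-point energy: a correction of -1.7 kcal/mol. 337 reactions of the class are counted: their median correction is -1.8 kcal/mol, and four of five run from -2.0 kcal/mol to -1.6 kcal/mol. What to try on a further reaction of the class: take off 1.8 kcal/mol, allow a margin of 0.2 kcal/mol; at least four cases in five stayed inside that. 5.8 kcal/mol less 1.8 kcal/mol leaves 4.0 kcal/mol; computed: 4.1 kcal/mol; the gap, 0.1 kcal/mol, lies inside the margin.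

How often such an estimate holds was counted on some computed cases of the class; for further cases it may hold less often.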